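Here is the problem we put on the board. Take the rearrangement `C[CH:7]([C:3](N)=O)[C:2](O)=[C:9]=O>>C/[CH:7]=[C:2](\O)[C:9](=O)[C:3](N)=O`, in which one molecule gives one molecule. How high is the barrier, and what is the reaction energy? On the convention for the answer: energies are given in electronic energy at B3LYP-D3/TZVP in the gas phase, unless something else is named, and a barrier is counted from the reactant as the data set optimised it on its own. The energies are the RGD1 data set's own, at B3LYP-D3/TZVP; the set assigned the saddle point to this reaction with a trained classifier and reports no path followed from it at a DFT level; bond orders and charges are ours, at B3LYP-D3(BJ)/def2-SVP on the data set's geometries. The data set lists this step in the opposite direction: the side told here as the reactant is the one that it lists as the product, and the barrier told here is counted from the data set's own energies of the saddle point and of that side.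

Let us read the reactant as drawn. C7 is a saturated carbon that carries a methyl group, a hydrogen, the amide carbon C3 and the carbon C2. C2 bears a hydroxyl group and is doubly bonded to C9, and C9 is doubly bonded to oxygen, so we have a ketene unit next to C7. Now the product. C7 keeps its methyl group and its hydrogen, and is drawn with a double bond to C2. C2 keeps its hydroxyl group. C9 is now a ketone carbon that sits between C2 and C3, and C3 keeps its nitrogen and its oxygen.

So which bonds change? C3-C7 breaks. C9-C3 forms. C9-C2 drops to a single bond, and C2-C7 rises to a double bond. The whole amide group stands on C7 in the reactant and on C9 in the product, with C2 between these two carbons. The four reacting atoms, C3, C7, C2 and C9, therefore make a ring of four at the transition state.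

That leaves us with the questions a solver has to answer. How long are the two bonds to C3 at the saddle point? How much bonding does C3 keep to either neighbour there? What has become of the two bonds of the C7, C2, C9 backbone? Where does the transition state stand between the two sides? And how high is the climb?

On the distances, the calculation gives 2.15 Å for C3-C7 and 2.11 Å for C9-C3 at the transition state.

Before we speak of bonding, a word on the measure: the bond orders are of Wiberg's kind, in the IAO basis and the charges are IAO charges, at B3LYP-D3(BJ)/def2-SVP on the data set's geometries. For the bonds to the amide carbon the calculation gives a bond order of 0.37 for C3-C7 at the transition state and a bond order of 0.33 for C9-C3. As shares of each bond's change: C3-C7 has made 60% of its change in bond order, and C9-C3 has made 36% of its change in bond order. For the backbone the calculation gives a bond order of 1.39 for C9-C2 and a bond order of 1.24 for C2-C7.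

Does the amide carbon carry charge while it is held between C7 and C9? The calculation puts 0.33 e on C3, with 0.29 e on C9 and -0.12 e on C7.

On the position of the saddle point: on average the two forming and breaking bonds stand at 48% of their change in bond order, and this is a central transition state.

Now the energies. For the climb the calculation gives a barrier in electronic energy at B3LYP-D3/TZVP in the gas phase (above the reactant as the data set optimised it on its own) that comes to 59.2 kcal/mol. Between the two sides it gives a -12.2 kcal/mol reaction energy in electronic energy at B3LYP-D3/TZVP in the gas phase (between the molecules of the two sides, each as the data set optimised it on its own). For the way back it gives a reverse barrier in electronic energy at B3LYP-D3/TZVP in the gas phase (above the product as the data set optimised it on its own) that comes to 71.4 kcal/mol.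

The answer: a barrier of 59.2 kcal/mol in electronic energy at B3LYP-D3/TZVP in the gas phase (above the reactant as the data set optimised it on its own); a reaction energy of -12.2 kcal/mol in electronic energy at B3LYP-D3/TZVP in the gas phase (between the molecules of the two sides, each as the data set optimised it on its own).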